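How high is the barrier for this step, and how far does that number differ from one level of theory to another?

Two bonds have to form in `[CH:5]#[N+:6][CH2-:8].c1cncc(C[C:7]#[CH:2])c1>>c1cncc(C[C:7]2=[CH:2][CH2:8][N:6]=[CH:5]2)c1`: C5-C7 and C8-C2. Nothing is drawn as breaking. C5 is the carbon at the triple-bonded end of the ylide and C8 is its methylene end, with N6 between them. On the alkyne, C7 carries the methylene linker to the pyridine ring, and C2 is the terminal carbon. C7-C2 is triple in the alkyne and C5-N6 is triple in the ylide, and both are double as drawn in the product. Once both new bonds stand, C5, N6, C8, C2 and C7 make up one ring of five atoms, with the pyridine ring attached to C7 through its linker. The step drawn here, read from left to right, is a 1,3-dipolar cycloaddition of a nitrile ylide to an alkyne.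

The saddle point and the minima on both sides were optimised at B3LYP-D3(BJ)/def2-SVP, and each other level here is a single point on those geometries. That leaves three questions open. How high is the saddle point above the separated molecules at the level of the geometry? What do the other levels give for it? And how far does each of them lie from that first number? Unless the sentence names something else, read every energy as electronic energy at B3LYP-D3(BJ)/def2-SVP in the gas phase and every barrier as measured from the separated molecules. The step faces a barrier of 5.6 kcal/mol above the separated molecules, in electronic energy at B3LYP-D3(BJ)/def2-SVP in the gas phase.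

Now the single points, one functional after another. The first of them gives a barrier of 10.1 kcal/mol above the separated molecules, in electronic energy at B3LYP/6-31G(d)//B3LYP-D3(BJ)/def2-SVP in the gas phase. The second has a barrier of 7.1 kcal/mol above the separated molecules, in electronic energy at B3LYP-D3(BJ)/def2-TZVP//B3LYP-D3(BJ)/def2-SVP in the gas phase. A change of functional brings a barrier of 5.9 kcal/mol above the separated molecules, in electronic energy at M06-2X/6-31G(d)//B3LYP-D3(BJ)/def2-SVP in the gas phase. With that functional on its second basis set, the saddle point stands at a barrier of 8.4 kcal/mol above the separated molecules, in electronic energy at M06-2X/def2-TZVP//B3LYP-D3(BJ)/def2-SVP in the gas phase. The remaining level has a barrier of 8.2 kcal/mol above the separated molecules, in electronic energy at ωB97X-D/6-311+G(d,p)//B3LYP-D3(BJ)/def2-SVP in the gas phase.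

The two ends of the path have their own numbers, taken in the same order. The step ends on a -92.8 kcal/mol reaction energy between the separate, relaxed molecules of the two sides, in electronic energy at B3LYP-D3(BJ)/def2-SVP in the gas phase. The first single point gives a -91.1 kcal/mol reaction energy between the separate, relaxed molecules of the two sides, in electronic energy at B3LYP/6-31G(d)//B3LYP-D3(BJ)/def2-SVP in the gas phase. The second has a -87.7 kcal/mol reaction energy between the separate, relaxed molecules of the two sides, in electronic energy at B3LYP-D3(BJ)/def2-TZVP//B3LYP-D3(BJ)/def2-SVP in the gas phase. The third comes to a -99.1 kcal/mol reaction energy between the separate, relaxed molecules of the two sides, in electronic energy at M06-2X/6-31G(d)//B3LYP-D3(BJ)/def2-SVP in the gas phase. The fourth stands at a -91.0 kcal/mol reaction energy between the separate, relaxed molecules of the two sides, in electronic energy at M06-2X/def2-TZVP//B3LYP-D3(BJ)/def2-SVP in the gas phase. The fifth has a -97.1 kcal/mol reaction energy between the separate, relaxed molecules of the two sides, in electronic energy at ωB97X-D/6-311+G(d,p)//B3LYP-D3(BJ)/def2-SVP in the gas phase.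

How far, then, does each barrier lie from the one at the level of the geometry? Taking the single points in the same order, with B3LYP-D3(BJ)/def2-SVP as the reference, B3LYP/6-31G(d)//B3LYP-D3(BJ)/def2-SVP gives a barrier, counted from the separated molecules, that is 4.5 kcal/mol higher, in electronic energy in the gas phase. Next, with B3LYP-D3(BJ)/def2-SVP as the reference, B3LYP-D3(BJ)/def2-TZVP//B3LYP-D3(BJ)/def2-SVP gives a barrier, counted from the separated molecules, that is 1.5 kcal/mol higher, in electronic energy in the gas phase. Turning to the next functional, with B3LYP-D3(BJ)/def2-SVP as the reference, M06-2X/6-31G(d)//B3LYP-D3(BJ)/def2-SVP moves the barrier, counted from the separated molecules, by no more than 0.3 kcal/mol, in electronic energy in the gas phase: the two values count as about the same. On its second basis set, with B3LYP-D3(BJ)/def2-SVP as the reference, M06-2X/def2-TZVP//B3LYP-D3(BJ)/def2-SVP gives a barrier, counted from the separated molecules, that is 2.8 kcal/mol higher, in electronic energy in the gas phase. And for the remaining level, with B3LYP-D3(BJ)/def2-SVP as the reference, ωB97X-D/6-311+G(d,p)//B3LYP-D3(BJ)/def2-SVP gives a barrier, counted from the separated molecules, that is 2.6 kcal/mol higher, in electronic energy in the gas phase.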